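What does this molecule do in this step, and what does its barrier come to?

Let us begin with the groups on the reacting atoms, as drawn: `[H]/N=C\[CH:1]([O:4][CH2:7]C)[NH:8]C>>[H]/N=C\[CH:1]=[O:4].C[NH:8][CH2:7]C`. A carbon-nitrogen bond forms, a carbon-nitrogen bond breaks, a carbon-oxygen bond breaks and a carbon-oxygen single bond becomes a double bond: this pattern the step shares with the other members of its class, steps that start from one molecule, all from two public data sets, all recomputed at one level. The sorting looks at the changing bonds and at which of them share an atom, at nothing beyond in the molecule; the members hold up to 10 non-hydrogen atoms.

Look at the reactant, `[H]/N=C\[CH:1]([NH:8]C)[O:4][CH2:7]C`. C1 bears a hydrogen and three different substituents: the ethoxy group through O4, the methylamino group through N8, and an imine carbon whose nitrogen carries a hydrogen. O4 links C1 to C7, the methylene end of the ethyl group, and C7 carries the methyl group of that ethyl. N8 bears a methyl group and a hydrogen.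

In this step C7-N8 forms, C7-O4 breaks, N8-C1 breaks, and C1-O4 rises to a double bond. At the saddle point C1, O4, C7 and N8 make up a ring of four atoms. One molecule gives two. What is new in `[H]/N=C\[CH:1]=[O:4]` is the aldehyde group, with O4 as its oxygen on C1, right beside the imine carbon. What is new in `C[CH2:7][NH:8]C` is the amine nitrogen N8, which now bears the ethyl group through C7.

Both barriers count from the minimum at the reactant end of the path, at B3LYP-D3(BJ)/def2-SVP in the gas phase, with geometries and harmonic frequencies of that level; in this class one molecule passes through the saddle point. The energy that vibrations keep at absolute zero, the zero-point energy, differs between starting point and saddle point: that difference is added to the electronic barrier. This step's barrier goes from 69.8 kcal/mol in electronic energy to 67.2 kcal/mol with zero-point energy: by -2.6 kcal/mol. Among 123 steps of this class the correction runs from -2.9 kcal/mol to -1.2 kcal/mol in four cases of five, with -1.9 kcal/mol as its median; the step told here lies inside that range. To estimate a further step of this class, take 1.9 kcal/mol off its electronic barrier and expect to be within 1.0 kcal/mol, as for at least four in five counted steps. Applied here the rule yields 67.9 kcal/mol, the calculation 67.2 kcal/mol; that leaves 0.7 kcal/mol, which is inside the margin.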